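As drawn in `c1ccc([C:9]#[N+:3][CH2-:4])cc1.N#CC[N:5]=[CH2:8]>>N#CC[N:5]1[CH2:4][N:3]=[C:9](c2ccccc2)[CH2:8]1`, a phenyl group sits on C9 and a cyanomethyl group on N5, while C4 and C8 are methylene ends with no substituent. The step drawn here, read from left to right, is a 1,3-dipolar cycloaddition of a nitrile ylide to an imine. The ylide `[CH2-:4][N+:3]#[C:9]c1ccccc1` is a neutral molecule with separated formal charges, positive on N3 and negative on C4, and a triple bond joins N3 to C9. Its two reacting ends are C4 and C9, with N3 between them. The imine `[CH2:8]=[N:5]CC#N` has a double bond between N5 and C8, and these two atoms are the ones that meet those ends. On the product side stands one molecule, `N#CC[N:5]1[CH2:4][N:3]=[C:9](c2ccccc2)[CH2:8]1`, a ring of five atoms with no formal charge. C9-C8 forms, and this new bond ties the carbon bearing the phenyl group to the methylene end of the imine. C4-N5 forms as well, and it ties the methylene end of the ylide to the imine nitrogen. The drawing marks no bond as broken. C8-N5 drops to a single bond. The triple bond of the ylide is drawn as a double bond in the ring, and the formal charges on N3 and C4 are gone. Throughout this class two molecules become one; the two reaction energies told here are taken between the separate, relaxed molecules of the two sides, as the product side's energy less the reactant side's; the level is B3LYP-D3(BJ)/def2-SVP in the gas phase, for geometries and harmonic frequencies too; each species counts as an ideal gas at 1 atm, 298.15 K. This step has an electronic reaction energy of -66.4 kcal/mol; in free energy it stands at -47.1 kcal/mol: a correction of +19.3 kcal/mol. Two molecules end as one, so free motion has turned into vibration: the entropy term alone comes to +14.9 kcal/mol; zero-point energy and thermal enthalpy make up the other +4.4 kcal/mol of the correction. For the 22,021 computed steps of whatever class in which two molecules become one, the largest with 28 non-hydrogen atoms, the median of the corrections is +18.1 kcal/mol and four in five fall between +16.1 kcal/mol and +19.7 kcal/mol; without a class to go by, the estimate is the electronic reaction energy plus 18.1 kcal/mol, give or take 2.0 kcal/mol. The margin is too narrow for some kinds of joining, though, whose correction is only about 15 kcal/mol. +19.3 kcal/mol is the median correction of 45 counted steps of this one class; four in five of them lie from +18.7 kcal/mol to +20.1 kcal/mol; the step told here stands inside that range. For a further step of the class: add 19.3 kcal/mol to its electronic reaction energy to obtain the one in free energy; margin 0.8 kcal/mol, as far as that range reaches from the median; the margins told here describe the correction's spread, not the reaction energy's accuracy. Worked on this step, the rule by the count of molecules gives -48.3 kcal/mol; computed: -47.1 kcal/mol; 1.2 kcal/mol apart, inside the count's margin of 2.0 kcal/mol. With the class's median, -66.4 kcal/mol plus 19.3 kcal/mol, the estimate for this step, -47.1 kcal/mol, meets the computed value to the tenth; on this step the class's rule is the closer of the two.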